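Which bonds change in this step, and what do two kinds of calculation on one set of geometries give for its barrier?

In `C=CC[N+:2](=[CH2:4])[O-:1].CC[C:9]#[C:7]C>>C=CC[N:2]1[CH2:4][C:7](C)=[C:9](CC)[O:1]1`, an allyl group sits on N2, and N2 also holds O1 and the methylene carbon C4, which bears two hydrogens. N2 carries the formal positive charge, O1 carries the formal negative charge, and N2 is double-bonded to C4. The other molecule is an internal alkyne: a methyl group sits on C7, an ethyl group sits on C9, and a triple bond joins these two carbons.

As drawn, from left to right, this step is a 1,3-dipolar cycloaddition of a nitrone to an alkyne.

O1, N2 and C4 make up a chain of three atoms, and its two ends, O1 and C4, are the atoms that take up the alkyne carbons. Two bonds form. C4-C7 joins the methylene carbon to the alkyne carbon that bears the methyl group, and O1-C9 joins the oxygen to the alkyne carbon that bears the ethyl group. C4-N2 drops to a single bond. C7-C9 is a triple bond in the alkyne and a double bond in the product. N2-O1 is drawn as a single bond on both sides. At the saddle point, O1, N2, C4, C7 and C9 form a ring of five atoms.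

What is new in the product is a five-membered ring holding a carbon-carbon double bond. N2 and O1 bear no formal charge there. The allyl group stays on N2, and its own double bond lies outside the reacting atoms. No atom leaves: the product holds every atom of both molecules.

Counted from the separated molecules: electronic energies, gas phase, geometries from B3LYP-D3(BJ)/def2-SVP throughout. This step's barrier is 16.8 kcal/mol at B3LYP/def2-SVP and 9.5 kcal/mol at B3LYP-D3(BJ)/def2-SVP: it moves by -7.3 kcal/mol. For that change the class's median is -7.7 kcal/mol over 194 steps computed alike; eight of ten lie between -9.1 kcal/mol and -6.1 kcal/mol; this step lies inside that span. In eight of ten or more of these steps the class's median, added to the barrier at B3LYP/def2-SVP, gave the barrier at B3LYP-D3(BJ)/def2-SVP to within 1.6 kcal/mol: on a next step of the class computed alike allow for that much. For this step too the sum came within the allowance: 9.1 kcal/mol, 0.4 kcal/mol from its barrier at B3LYP-D3(BJ)/def2-SVP.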